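Which bonds have to be made and broken in `C[CH2:4][OH:5].C[C:1](COC(F)(F)F)=[O:2]>>C[CH:4]=[O:5].C[C@@H:1](COC(F)(F)F)[OH:2]`?

As drawn, from left to right, this step is an uncatalysed transfer of two hydrogens from an alcohol to a carbonyl group.

H4-C1 and H5-O2 have to be made, and H4-C4 and O5-H5 have to be broken. The alcohol is ethanol, `C[CH2:4][OH:5]`: C4 carries a methyl group, O5, H4 and one further hydrogen, and O5 carries H5. The other reactant is the ketone `C[C:1](=[O:2])COC(F)(F)F`. Its C1 carries a methyl group, a methylene group and the doubly bonded O2; the methylene carbon is joined to an ether oxygen, and that oxygen to a trifluoromethyl group. H4 passes from C4 to C1, and H5 passes from O5 to O2. C4-O5 rises to a double bond, which gives acetaldehyde, `C[CH:4]=[O:5]`. C1-O2 drops to a single bond, and O2 with H5 is the hydroxyl group of the product alcohol `C[C@H:1]([OH:2])COC(F)(F)F`. In that alcohol, C1 carries four different groups: methyl, the methylene group with its ether oxygen, the former H4 and hydroxyl. It is drawn with one defined configuration.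

The level is B3LYP-D3(BJ)/def2-SVP throughout, and the kind of energy is electronic; the geometries are those optimised in the gas phase, and a solvent model enters by single-point energies on them; each barrier stands above the separated molecules. For this step the calculation gives a barrier of 19.5 kcal/mol in the gas phase and of 20.9 kcal/mol in a conductor-like polarizable continuum model of toluene; that makes a shift of +1.4 kcal/mol. In the class as counted, 249 steps, the median of the shifts is +1.4 kcal/mol, and +1.0 kcal/mol to +1.7 kcal/mol is the span of eight in ten; this step is one of the counted; it lies within that span. When a further step of the class is taken up, add 1.4 kcal/mol to the value in the gas phase, and the result estimates that step's barrier in the conductor-like model of toluene, the margin being 0.4 kcal/mol, the farthest that the span runs from its median; the margin speaks of the shift alone and leaves open whether the continuum model is right. Put to this step, the rule gives 19.5 kcal/mol plus 1.4 kcal/mol, or 20.9 kcal/mol: to the tenth the barrier computed in the conductor-like model of toluene; the barrier in the gas phase, left as it is, lies 1.4 kcal/mol from the value computed in the conductor-like model of toluene. With the geometries unchanged, a better level, ωB97M-V/def2-TZVP, gives this step a gas-phase barrier of 27.9 kcal/mol.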